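`c1(C(=O)n2n[c:4]c(N(C[CH:9]=[CH2:1])C(=O)c3noc4CC[C@H](Cc34)C(C)(C)C)c2)c(Cl)cc(cc1Cl)Cl`

What does it cost to join C4 to C9?

The step as drawn: `c1(C(=O)n2n[c:4]c(N(C[CH:9]=[CH2:1])C(=O)c3noc4CC[C@H](Cc34)C(C)(C)C)c2)c(Cl)cc(cc1Cl)Cl>>c1(c(C(=O)n2cc3[c:4]([C@H:9](CN3C(c3noc4c3C[C@H](C(C)(C)C)CC4)=O)[CH2:1])n2)c(cc(Cl)c1)Cl)Cl`

The step is an attack of an aryl radical on an allyl group that makes a five-membered ring.

Which atoms carry the change? In the reactant, C4 is the radical carbon of the pyrazole ring. It sits between a ring nitrogen and the ring carbon that bears the amide nitrogen. That amide nitrogen also carries the allyl group, with C9 as the inner alkene carbon and C1 as the terminal one. The other ring nitrogen bears a trichlorobenzoyl group, and the amide carbonyl is attached to a fused isoxazole.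

Which bonds must change? One bond forms, C9-C4, and none breaks. C1-C9 falls to a single bond. In the product, C1 is the radical carbon, a methylene end on C9, which now belongs to the new ring.

How far apart are the two joining carbons at the transition state? The optimised structure has C9-C4 of length 2.23 Å at the transition state. Set beside it is C9-C4 measuring 1.51 Å at the product end.

And the alkene bond? The computed structures have a C1-C9 separation of 1.32 Å in the path's first minimum, C1-C9 measuring 1.35 Å in the transition structure and C1-C9 measuring 1.48 Å at the path's end.

Now the energies. For all that comes next, gas-phase electronic energy is meant, measured from the reactant-side minimum. Energies and structures are those of OrbMol v2, which is a neural network potential.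

How high is the climb to that saddle point? The computation shows a barrier of 4.3 kcal/mol. The barrier belongs to one initial conformer.

Where does the step finish? For the ring closure, the computed value is a -30.6 kcal/mol reaction energy, between the two end minima. The potential imitates ωB97M-V in def2-TZVPD.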